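`CC(C)(C)[C@H:6]1[CH2:1][CH2:2][C:4]1=O`

A tert-butyl group sits on C6 of `CC(C)(C)[C@H:6]1[CH2:1][CH2:2][C:4]1=O`, and C6 stands right beside the carbonyl carbon C4. Apart from that group and its two ring neighbours, C6 carries one hydrogen, and it is the one stereocentre drawn in the molecule. C4 carries the oxygen and has no hydrogen. The other two ring positions, C1 and C2, are plain methylene carbons: C1 is bonded to C6, C2 is bonded to C4, and C1 and C2 are bonded to each other. Quick note on the ring itself: four carbons, one of them a ketone carbon with its oxygen outside the ring, and a single substituent, the tert-butyl group.

The reaction takes this ring apart into two molecules. C2-C1 breaks and C6-C4 breaks, and these two bonds share no atom. C2-C4 rises to a double bond, and C1-C6 rises to a double bond. All four ring bonds are involved, then: two are cut, and the two between them become the double bonds of the products.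

One product is `[CH2:2]=[C:4]=O`, ketene itself: C2 is its methylene end, C4 is its central carbon, and the oxygen stays on C4. Ketene carries no substituent. The other product is `[CH2:1]=[CH:6]C(C)(C)C`, an alkene: C1 is its methylene end, and C6 is the alkene carbon with one hydrogen. C6 is no longer a stereocentre there. The tert-butyl group stays on C6, which puts it on the alkene, directly on the double bond.

For this reaction's class there is a card, counted over 32 reactions that we computed ourselves; as drawn, each is a [2+2] cycloreversion of a cyclobutanone to a ketene and an alkene, and each has a path that joins its two ends; all of them start from a 2-substituted cyclobutanone or a 3-substituted cyclobutanone. A barrier counts from the minimum at the reactant end of the path; all energies are electronic, at ωB97M-V/def2-TZVP//B3LYP-D3(BJ)/def2-SVP in the gas phase. The card's barriers have a median of 55.2 kcal/mol; eight of ten lie between 49.3 kcal/mol and 58.6 kcal/mol. As an estimate for a member left out, the median of the others has a mean absolute error of 3.6 kcal/mol; for 41% of the members it lies within two kcal/mol. The card's estimate for this reaction, made without it, comes to 55.1 kcal/mol. The calculation gives a barrier of 58.2 kcal/mol. That lies inside the span of the card's middle eight tenths. At 3.1 kcal/mol too low, the estimate's miss is about as large as the card's mean error of 3.6 kcal/mol. At the saddle point, for C2-C1 eight of ten of the card's reactions have 2.46 Å to 2.65 Å, the card estimates 2.58 Å, and the calculation gives 2.49 Å; for C6-C4 eight of ten of the card's reactions have 1.68 Å to 1.81 Å, the card estimates 1.73 Å, and the calculation gives 1.76 Å. Judged by how far the bond changes have come, the transition state is central.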